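The reactant `C1[C@@H]2O[CH2:7][C@@H:3]2[O:4]1` is drawn as two four-membered rings, each holding one oxygen, fused along a shared carbon-carbon bond. C3 is one of the two shared carbons and carries the ring oxygen O4. Its neighbour C7 is a methylene carbon of the other ring, bonded to that ring's oxygen and bearing H7. In the product `C1[C@@H]2O[C@H:7]([O:4]1)[CH2:3]2` the two groups have changed places across the bond between C3 and C7.

Which bonds must change? C7-H7 breaks and C3-H7 forms, so the hydrogen crosses from one carbon to the next. O4-C3 breaks and O4-C7 forms, so the oxygen crosses the opposite way. The reacting atoms C3, C7, H7 and O4 make up a ring of four atoms at the transition state.

What would one expect from the structures alone? The forecaster reasoned that two groups exchanging across one bond could only do so through considerable distortion. It reasoned that the small hydrogen should respond first, so that C7-H7 would loosen before O4 made contact with C7. The forecaster pictured a path in two stages over a single saddle, with hydrogen transfer to come first and oxygen closure expected afterwards. The forecaster assumed an exchange close to thermoneutral, so the saddle should be central. The forecaster mistakenly saw no stabilising substituents on either carbon, though the ring oxygen on C7 is a lone-pair donor, and on that premise thought that the barrier should exceed ordinary pericyclic values.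

Two conventions are needed before the path is followed. For the energies, unless something else is named, an energy here is an electronic energy at B3LYP-D3(BJ)/def2-SVP in the gas phase, and a barrier is counted from the minimum at the reactant end of the path. For the bonds, bond orders are Wiberg bond orders in the IAO basis.

Where do the four atoms stand near the reactant end? The thing to look at is the distance of H7 from each carbon and of O4 from each carbon. In the calculation, 3% into the stretch of the path in which the bonds change, the electronic energy at B3LYP-D3(BJ)/def2-SVP in the gas phase stands at 37.1 kcal/mol above the minimum at the reactant end of the path; C3-H7 is 1.87 Å long (bond order 0.03), O4-C7 is 2.64 Å long (0.02), C7-H7 is 1.14 Å long (0.86), O4-C3 is 1.85 Å long (0.79).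

Where does the top of the path lie? Computed along the same stretch, the transition state comes at 22% of the stretch of the path in which the bonds change. On the character of that saddle: the blind forecast that the transition state would be central holds: judged by how far the bond changes have come, the transition state is central.

How high is it? The climb comes out as a barrier in electronic energy above the minimum at the reactant end of the path at B3LYP-D3(BJ)/def2-SVP in the gas phase that comes to 80.1 kcal/mol. On the same geometries, the second treatment gives a barrier in electronic energy above the minimum at the reactant end of the path at ωB97M-V/def2-TZVP//B3LYP-D3(BJ)/def2-SVP in the gas phase that comes to 81.0 kcal/mol. Set against that height, the blind forecast of 52.0 kcal/mol for the barrier in electronic energy above the minimum at the reactant end of the path at B3LYP-D3(BJ)/def2-SVP in the gas phase was 28.1 kcal/mol too low.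

Do the bonds change as one group or in sequence? For the hydrogen, along the path C7-H7 and C3-H7 change together. For the oxygen, along the path O4-C7 lags behind O4-C3. As for the hydrogen's old bond and the oxygen's new one, the blind forecast that C7-H7 would change before O4-C7 along the path holds: along the path O4-C7 lags behind C7-H7. The forecast that the path would run in two stages does not hold: along the path the bonds change in one stage.

What remains near the product end? The contact to watch is that of O4 with C7, beside the settled position of the former H7 on C3. There, 97% into the stretch of the path in which the bonds change, the electronic energy at B3LYP-D3(BJ)/def2-SVP in the gas phase stands at 3.1 kcal/mol above the minimum at the reactant end of the path; C3-H7 is 1.10 Å long (bond order 0.94), O4-C7 is 1.75 Å long (0.73), C7-H7 is 2.20 Å long (0.00), O4-C3 is 2.36 Å long (0.02).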